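Start with the drawing, and read it with me: `C[Si](C)(C)C[C:7]#[N+:3][N-:6]/[CH:1]=[N:5]/C>>C[Si](C)(C)C[c:7]1[n:5](C)[cH:1][n:6][n:3]1`. What sits on the atoms that react? C7 carries a methylene group, and that methylene carries the trimethylsilyl group. N5 carries a methyl group. C1, between N5 and N6, carries one hydrogen. Now follow the chain itself: from C7 you go by a triple bond to N3, which has a formal plus charge, then to N6, which has a formal minus charge, then by a single bond to C1 and by a double bond to N5. The step drawn here, read from left to right, is a ring closure of an N-imidoyl nitrile imine to a 4H-1,2,4-triazole.

Which bond has to form? Look at the two ends of the chain: C7-N5 forms. The drawn product holds a five-membered ring of three nitrogens and two carbons. No bond is drawn as breaking. What is open, then, is how the links of the chain respond. How far apart do the two ends still stand at the saddle point? What has happened by then to C7-N3, and to N6-C1 and C1-N5? Does charge pile up on either end?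

Take the distance. The optimised saddle point has a C7-N5 distance of 2.52 Å at the transition state, and the path closes with a C7-N5 distance of 1.38 Å at the product end of the path. The saddle point has a single imaginary frequency of 136i cm-1. For the bonds, note that charges are IAO charges and bond orders are Wiberg bond orders in the IAO basis, at B3LYP-D3(BJ)/def2-SVP. The closing bond stands at a bond order of 0.17 for C7-N5 at the transition state. C7-N5 stands at 10% of its change in bond order. The other links of the chain show a bond order of 1.21 for N6-C1, a bond order of 2.23 for C7-N3 and a bond order of 1.72 for C1-N5. Where does that place the saddle point on the path? This is an early transition state.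

And the charges at the two ends of the new bond? The calculation has C7 with a charge of 0.08 e at the reactant end of the path and C7 with a charge of 0.14 e at the transition state. At the other end stands N5 with a charge of -0.36 e at the reactant end of the path, and then N5 with a charge of -0.35 e at the transition state.

A word on the energies: here the level is ωB97M-V/def2-TZVP//B3LYP-D3(BJ)/def2-SVP in the gas phase, energies are told in free energy (low modes after Grimme, 1 M) and a barrier is measured from the minimum at the reactant end of the path, save where something else is named. How high is the climb, and what does each functional say? On the geometries optimised at B3LYP-D3(BJ)/def2-SVP, the saddle point's and those of the minima on both sides, the barrier in free energy (low modes after Grimme, 1 M) above the minimum at the reactant end of the path in the gas phase comes to 5.5 kcal/mol at B3LYP-D3(BJ)/def2-SVP, 5.6 kcal/mol at M06-2X/6-311+G(d,p), 6.1 kcal/mol at M06-2X/def2-TZVP, 5.1 kcal/mol at PBE0-D3(BJ)/def2-TZVP and 4.0 kcal/mol at ωB97M-V/def2-TZVP. What does a continuum solvent do to it? The barrier, counted from the reactant at its lowest located minimum, falls by 1.9 kcal/mol on the way from the gas phase into the SMD (solvation model based on density) continuum model of acetonitrile, at B3LYP-D3(BJ)/def2-SVP, in electronic energy. Where does the step end? The calculation arrives at a reaction energy of -56.6 kcal/mol at ωB97M-V/def2-TZVP//B3LYP-D3(BJ)/def2-SVP in the gas phase, in free energy (low modes after Grimme, 1 M), between the minima at the two ends of the path.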